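The bonds to track in `C[N+:5](C)([CH2:1][CH3:3])[CH-:8]c1ccco1>>[CH2:3]=[CH2:1].C[N:5](C)[CH2:8]c1ccco1` are H3-C8, which forms, and H3-C3 and C1-N5, which break. As drawn, from left to right, this step is an alpha',beta elimination of a free ammonium ylide over five centres, the ylide carbon taking the beta hydrogen, giving an alkene and a tertiary amine.

On the left stands one molecule, `[CH3:3][CH2:1][N+:5](C)(C)[CH-:8]c1ccco1`, neutral overall: N5 carries the formal plus and C8 the formal minus, and the two atoms are directly bonded. N5 has four carbon neighbours: two methyl groups, C1 of an ethyl group, and C8. C1 is the methylene end of that ethyl group, with two hydrogens; C3 is its methyl end, with three, and H3 is one of those. C8 bears one hydrogen and a furan ring, joined at the ring carbon next to the oxygen. The furan ring has five atoms, one of them oxygen.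

On the right stand two neutral molecules. `[CH2:3]=[CH2:1]` is ethene, made of C1 and C3, each with two hydrogens; C3-C1 rises to a double bond. `C[N:5](C)[CH2:8]c1ccco1` is the tertiary amine: N5 has three carbon neighbours, two methyl groups and C8, and no formal charge. H3 passes from C3 to C8, which then bears two hydrogens and has no formal charge either.

Electronic energies in the gas phase are used throughout; reaction energies are differences between the separate, relaxed molecules of the two sides; both levels are run on one set of geometries, from B3LYP-D3(BJ)/def2-SVP. At B3LYP-D3(BJ)/def2-SVP this step's reaction energy is -23.5 kcal/mol; at B3LYP-D3(BJ)/def2-TZVP it is -26.5 kcal/mol; that is a shift of -3.0 kcal/mol. In this class, with 35 steps counted, the same change of level shifts the reaction energy by -2.2 kcal/mol in the median, by -3.3 kcal/mol to -1.0 kcal/mol in eight of ten; among those counted, this step lies inside that span. For a further step of this class, its reaction energy at B3LYP-D3(BJ)/def2-SVP less 2.2 kcal/mol stands for the one at B3LYP-D3(BJ)/def2-TZVP, with a margin of 1.2 kcal/mol (how far that span reaches from its median); such a margin covers the move from one level to the other and says nothing of the error left at the second; a margin of more than half the median (1.2 kcal/mol on 2.2 kcal/mol) leaves the sign of the shift settled in eight cases of ten and its size open between -3.3 kcal/mol and -1.0 kcal/mol: what carries over is which way, not how far. For this step the rule yields -23.5 kcal/mol less 2.2 kcal/mol, that is -25.7 kcal/mol, against -26.5 kcal/mol at B3LYP-D3(BJ)/def2-TZVP; the difference, 0.8 kcal/mol, is inside the margin; taken over unchanged, the value at B3LYP-D3(BJ)/def2-SVP would lie 3.0 kcal/mol from the one at B3LYP-D3(BJ)/def2-TZVP.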